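`C[c:4]1[n:1][n:2][n:5](-c2ccccc2)[n:7]1`

Start with the groups. A methyl group sits on C4 and a phenyl group on N5, and those two are all the substituents in `C[c:4]1[n:1][n:2][n:5](-c2ccccc2)[n:7]1`. N1, N2 and N7 carry nothing beyond their ring bonds. The ring as drawn has five members, one carbon and four nitrogens, and it runs C4, N1, N2, N5, N7 and back to C4. So the carbon has N1 and N7 as ring neighbours, and the phenyl-bearing nitrogen has N2 and N7. N7 lies between the two substituted atoms, and N1 and N2 are the adjacent pair on the other stretch of the ring.

The step as drawn: `C[c:4]1[n:1][n:2][n:5](-c2ccccc2)[n:7]1>>C[C:4]#[N+:7][N-:5]c1ccccc1.[N:1]#[N:2]`.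

The step drawn here, read from left to right, is a loss of dinitrogen from a 2,5-disubstituted tetrazole to a nitrile imine.

Tracing the labels, two bonds break in the same step: C4-N1 and N5-N2. Those two cuts take the pair N1 and N2 out of the ring, and the ring is gone. One molecule goes in and two come out, and every ring atom ends up in one of them. The pair leaves as `[N:1]#[N:2]`, with N2-N1 drawn as a triple bond. The other product, `C[C:4]#[N+:7][N-:5]c1ccccc1`, is an open chain of C4, N7 and N5, with C4-N7 drawn as a triple bond, a formal plus charge on N7 and a formal minus charge on N5. C4 still bears its methyl group and N5 its phenyl group. No bond to either substituent is among the bonds that change, and no hydrogen moves.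

Counted from the minimum at the reactant end of the path: electronic energies, gas phase, geometries from B3LYP-D3(BJ)/def2-SVP throughout. This step's barrier reads 39.3 kcal/mol at B3LYP-D3(BJ)/def2-SVP and 46.9 kcal/mol at ωB97M-V/def2-TZVP, a move by +7.6 kcal/mol. Its class, 55 steps computed alike, has a median of +7.6 kcal/mol for that change, with eight of ten from +7.3 kcal/mol to +7.9 kcal/mol: this step lies inside that span. In eight of ten or more of these steps the class's median, added to the barrier at B3LYP-D3(BJ)/def2-SVP, gave the barrier at ωB97M-V/def2-TZVP to within 0.3 kcal/mol: on a next step of the class computed alike allow for that much. For this step too the sum came within the allowance: 46.9 kcal/mol, 0.0 kcal/mol from its barrier at ωB97M-V/def2-TZVP; with nothing added the two barriers lie 7.6 kcal/mol apart; this step is itself among the 55 steps counted.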